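`N[CH:9](O)[CH:5](N)[NH:2][CH3:6]`

Two bonds have to break and one has to form: C9-C5 breaks, C6-H6 breaks, and C9-H6 forms. The labelled reaction is `N[CH:9](O)[CH:5](N)[NH:2][CH3:6]>>N[CH-:5][NH+:2]=[CH2:6].N[CH2:9]O`. In the reactant `N[CH:9](O)[CH:5](N)[NH:2][CH3:6]` the carbon C5 carries an amino group, the nitrogen N2 and the carbon C9; C9 in turn carries an amino group and a hydroxyl group. N2 bears the methyl carbon C6, and H6 is one of the hydrogens on C6. The chain H6, C6, N2, C5, C9 links the hydrogen that leaves to the carbon that receives it, and at the saddle point these reacting atoms form a ring of five atoms. When H6 has passed to C9 and C9 has been released from C5, two fragments remain. One is `N[CH2:9]O`, in which C9 keeps its amino and hydroxyl groups and now holds the former H6. The other is `[CH2:6]=[NH+:2][CH-:5]N`, drawn with a negative formal charge on C5, a positive formal charge on N2 and a double bond from N2 to the methylene carbon C6.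

The saddle point and the minima on both sides of it were optimised at B3LYP-D3(BJ)/def2-SVP in the gas phase; each further level is a single point on those geometries. Three questions are open. What does the dispersion term contribute to the barrier? How far does the barrier move when the level is changed? How high is the barrier at each level?

A convention comes before the energies: unless something else is named, an energy here is an electronic energy at B3LYP-D3(BJ)/def2-SVP in the gas phase, and a barrier is counted from the minimum at the reactant end of the path. For the dispersion term, the calculation gives that at B3LYP-D3(BJ)/def2-SVP, in electronic energy, the D3(BJ) dispersion term moves the barrier, counted from the minimum at the reactant end of the path, by 0.2 kcal/mol, which counts as about the same. For the other change of level, the calculation gives that in electronic energy in the gas phase, the change from B3LYP-D3(BJ)/def2-SVP to M06-2X/def2-TZVP//B3LYP-D3(BJ)/def2-SVP raises the barrier, counted from the minimum at the reactant end of the path, by 7.4 kcal/mol.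

The barriers themselves come next, in the same order of levels. The calculation gives that on the geometries optimised at B3LYP-D3(BJ)/def2-SVP, the saddle point's and those of the minima on both sides, the barrier in electronic energy above the minimum at the reactant end of the path in the gas phase comes to 69.0 kcal/mol at B3LYP-D3(BJ)/def2-SVP, 69.2 kcal/mol at B3LYP/def2-SVP and 76.4 kcal/mol at M06-2X/def2-TZVP.

The energy separating the two ends of the path is the remaining quantity. At the geometry's own level the calculation gives a reaction energy of 39.9 kcal/mol in electronic energy between the minima at the two ends of the path at B3LYP-D3(BJ)/def2-SVP in the gas phase. With the dispersion term left out, the calculation gives a reaction energy of 38.4 kcal/mol in electronic energy between the minima at the two ends of the path at B3LYP/def2-SVP//B3LYP-D3(BJ)/def2-SVP in the gas phase. The third level yields a reaction energy of 47.0 kcal/mol in electronic energy between the minima at the two ends of the path at M06-2X/def2-TZVP//B3LYP-D3(BJ)/def2-SVP in the gas phase.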